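`COC(=O)[C:8](S(C)(=O)=O)=[N+:3]=[N-:2].CO[C:4]#[CH:6]>>COC(=O)[C@:8]1(S(C)(=O)=O)[N:3]=[N:2][C:4](OC)=[CH:6]1`

`COC(=O)[C:8](S(C)(=O)=O)=[N+:3]=[N-:2].Cl[C:4]#[CH:6]>>COC(=O)[C@:8]1(S(C)(=O)=O)[N:3]=[N:2][C:4](Cl)=[CH:6]1`

Read from left to right, both reactions drawn here are of one class: each is a 1,3-dipolar cycloaddition of a diazo compound to an alkyne.

The single change between the two structures is the group on C4: a methoxy group, bound through its oxygen, in the methoxy member, and a chlorine atom in the chloro member. The diazo compound is the same molecule in both reactions. Its carbon, C8, carries a methyl ester group and a methylsulfonyl group and is doubly bonded to N3; N3 bears the formal positive charge and is doubly bonded to N2, the end atom, which bears the formal negative charge. The alkyne has two carbons joined by a triple bond, C6 with its hydrogen and C4 with the varied group. In both reactions two bonds form, C8-C6 and N2-C4, and no pair of atoms joined in the reactants comes apart. C8-N3 drops to a single bond, and C6-C4 drops to a double bond. The varied group stands directly on an atom that gains a bond, the new partner of N2. Each product is a neutral five-membered ring of C8, N3, N2, C4 and C6. In it, C8 is a saturated ring carbon that keeps the ester and sulfonyl groups, N3 is doubly bonded to N2, and C4 is doubly bonded to C6, with the methoxy group or the chlorine atom still on C4.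

The energies at both levels rest on the geometries optimised at B3LYP-D3(BJ)/def2-SVP; the two barriers have the same kind of zero: the separated molecules; a gap is called only where it is larger than 1.0 kcal/mol; the kind of energy and the medium stay the same throughout: electronic energy, in the gas phase.

For the methoxy member the barrier at B3LYP-D3(BJ)/def2-SVP is 15.5 kcal/mol, for the chloro member it is 16.7 kcal/mol, a gap of 1.2 kcal/mol with the methoxy member as the lower.

The barriers at B3LYP-D3(BJ)/def2-TZVP are 20.1 kcal/mol for the methoxy member and 20.1 kcal/mol for the chloro member: the two are the same to the tenth, too close to call.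

Going from B3LYP-D3(BJ)/def2-SVP to B3LYP-D3(BJ)/def2-TZVP, the barrier of the methoxy member moves by +4.6 kcal/mol, that of the chloro member by +3.4 kcal/mol; the gap, the chloro member's barrier less the methoxy member's, goes from +1.2 kcal/mol to 0.0 kcal/mol: a move of 1.2 kcal/mol.

Among 407 counted pairs that 380 reactions of the class form, a barrier's move has a median size of 2.5 kcal/mol, a gap's move one of 0.4 kcal/mol, and eight of ten gaps move by no more than 1.0 kcal/mol; among the 282 pairs with a called gap at B3LYP-D3(BJ)/def2-SVP the order is the same at B3LYP-D3(BJ)/def2-TZVP for 247, the other way round for 1 and too close to call for 34; this pair is among those counted.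

Turning to a further pair of the class, the gap at B3LYP-D3(BJ)/def2-TZVP is usually found within 1.0 kcal/mol of the gap at B3LYP-D3(BJ)/def2-SVP; a barrier by itself moves by 2.5 kcal/mol in the median, at least twice as far as a gap (0.4 kcal/mol); none of these numbers says how accurate either level is.

This pair's gap moves by 1.2 kcal/mol, beyond the allowance of 1.0 kcal/mol; the pair's order, called at B3LYP-D3(BJ)/def2-SVP, comes too close to call at B3LYP-D3(BJ)/def2-TZVP.

How often such an estimate holds was counted on some computed cases of the class; for further cases it may hold less often.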